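`C[C:8](C)=[S+:7][O-:3].CC(C)(C)C[C:2]#[CH:1]`

Which groups sit at the reacting atoms? Two methyl groups sit on C8, a hydrogen sits on C1, and C2 carries a methylene group that bears a tert-butyl group. The reaction as drawn is `C[C:8](C)=[S+:7][O-:3].CC(C)(C)C[C:2]#[CH:1]>>CC(C)(C)C[C:2]1=[CH:1][C:8](C)(C)[S:7][O:3]1`.

The step drawn here, read from left to right, is a 1,3-dipolar cycloaddition of a sulfine (a thiocarbonyl oxide) to an alkyne.

What are the two molecules on the left? One is the sulfine `C[C:8](C)=[S+:7][O-:3]`, in which C8 is double-bonded to S7. S7 bears a positive formal charge and carries O3, which bears a negative formal charge. The other is the terminal alkyne `[CH:1]#[C:2]CC(C)(C)C`, with C1 and C2 joined by a triple bond.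

What stands on the right? It is one molecule, `CC(C)(C)C[C:2]1=[CH:1][C:8](C)(C)[S:7][O:3]1`, a five-membered ring of C1, C2, O3, S7 and C8 with no formal charges.

Which bonds change? C8-C1 forms, joining the sulfine carbon to the terminal alkyne carbon. O3-C2 forms and closes the ring. C8-S7 drops to a single bond, and C1-C2 is a double bond on the product side.

What surrounds the new bonds? C8 now has four single bonds, to its two methyl groups, S7 and C1. C2 now carries O3 beside its methylene group.

Electronic energies in the gas phase are used throughout; reaction energies are differences between the separate, relaxed molecules of the two sides; only the level of the energy changes: the geometries are those of B3LYP-D3(BJ)/def2-SVP.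

This step's reaction energy is -60.1 kcal/mol at B3LYP-D3(BJ)/def2-SVP and -41.5 kcal/mol at B3LYP-D3(BJ)/def2-TZVP, a shift of +18.6 kcal/mol.

For this class (679 counted steps), shifts run from +17.7 kcal/mol to +20.7 kcal/mol in eight cases of ten, with a median of +19.0 kcal/mol; among those counted, this step lies inside that span.

On a further step of the class, the estimate of the reaction energy at B3LYP-D3(BJ)/def2-TZVP is the value at B3LYP-D3(BJ)/def2-SVP plus 19.0 kcal/mol; the margin is 1.7 kcal/mol (how far the span above reaches from its median); the margin is on the shift between the two levels alone, not on how accurate either level is.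

Worked on this step, -60.1 kcal/mol plus 19.0 kcal/mol makes -41.1 kcal/mol; at B3LYP-D3(BJ)/def2-TZVP the calculation gives -41.5 kcal/mol; 0.4 kcal/mol apart, inside the margin.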